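`C[SiH:7](C)[O:5]/[CH:8]=[CH:6]\[CH:1]=[N:2]\c1cc(F)cc(F)c1`

A dimethylsilyl group, which also keeps one hydrogen on silicon, sits on O5, and O5 sits on C8 at one end of an open chain. At the other end, N2 carries a phenyl ring with two fluorines, each meta to N2. Between these ends there is a double bond from C8 to C6, a single bond from C6 to C1 and a double bond from C1 to N2. Drawn with its labels: `C[SiH:7](C)[O:5]/[CH:8]=[CH:6]\[CH:1]=[N:2]\c1cc(F)cc(F)c1>>C[SiH:7](C)[N:2](c1cc(F)cc(F)c1)/[CH:1]=[CH:6]\[CH:8]=[O:5]`.

As drawn, from left to right, this step is a 1,5-shift of a silyl group from oxygen to nitrogen.

Reading the two sides against each other: N2-Si7 forms and O5-Si7 breaks. C1-C6 rises to a double bond, and so does C8-O5. N2-C1 drops to a single bond, and so does C6-C8. In the product, N2 carries three groups: silicon, the phenyl ring and C1. O5 has lost silicon and ends as the oxygen of an aldehyde group on C8.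

Two things are open for me. How high is the saddle point between these structures, and how far apart are the numbers from one level to the next? And what energy separates the two sides?

The saddle point and the minima on both sides were optimised at B3LYP-D3(BJ)/def2-SVP, and every other level here is a single point on those geometries. For everything below, the level is B3LYP-D3(BJ)/def2-SVP in the gas phase and the energies are given in electronic energy, unless something else is named; a barrier is counted from the reactant at its lowest located minimum.

The geometry's own level comes with an 8.0 kcal/mol barrier in electronic energy above the reactant at its lowest located minimum at B3LYP-D3(BJ)/def2-SVP in the gas phase. The first single point has a 9.4 kcal/mol barrier in electronic energy above the reactant at its lowest located minimum at B3LYP/6-31G(d)//B3LYP-D3(BJ)/def2-SVP in the gas phase. Changing the basis set brings a 9.7 kcal/mol barrier in electronic energy above the reactant at its lowest located minimum at B3LYP/def2-SVP//B3LYP-D3(BJ)/def2-SVP in the gas phase. Moving on to another functional, the calculation has a 6.8 kcal/mol barrier in electronic energy above the reactant at its lowest located minimum at PBE0-D3(BJ)/def2-TZVP//B3LYP-D3(BJ)/def2-SVP in the gas phase. The final single point comes with a 7.3 kcal/mol barrier in electronic energy above the reactant at its lowest located minimum at ωB97M-V/def2-TZVP//B3LYP-D3(BJ)/def2-SVP in the gas phase.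

Now the two sides of the step, in the same order of levels. Here I start from a reaction energy in electronic energy between the separate, relaxed molecules of the two sides at B3LYP-D3(BJ)/def2-SVP in the gas phase that comes to 3.0 kcal/mol. Next stands a reaction energy in electronic energy between the separate, relaxed molecules of the two sides at B3LYP/6-31G(d)//B3LYP-D3(BJ)/def2-SVP in the gas phase that comes to 5.6 kcal/mol. Beside it I note a reaction energy in electronic energy between the separate, relaxed molecules of the two sides at B3LYP/def2-SVP//B3LYP-D3(BJ)/def2-SVP in the gas phase that comes to 5.7 kcal/mol. Then there is a reaction energy in electronic energy between the separate, relaxed molecules of the two sides at PBE0-D3(BJ)/def2-TZVP//B3LYP-D3(BJ)/def2-SVP in the gas phase that comes to 3.0 kcal/mol. The final entry is a reaction energy in electronic energy between the separate, relaxed molecules of the two sides at ωB97M-V/def2-TZVP//B3LYP-D3(BJ)/def2-SVP in the gas phase that comes to 2.8 kcal/mol.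

Back to the saddle point, now with each shift against the geometry's own level. For the first single point, in electronic energy in the gas phase, the change from B3LYP-D3(BJ)/def2-SVP to B3LYP/6-31G(d)//B3LYP-D3(BJ)/def2-SVP raises the barrier, counted from the reactant at its lowest located minimum, by 1.4 kcal/mol. The dispersion term has its own entry: at B3LYP-D3(BJ)/def2-SVP, in electronic energy, the D3(BJ) dispersion term lowers the barrier, counted from the reactant at its lowest located minimum, by 1.6 kcal/mol. Next, in electronic energy in the gas phase, the change from B3LYP-D3(BJ)/def2-SVP to PBE0-D3(BJ)/def2-TZVP//B3LYP-D3(BJ)/def2-SVP lowers the barrier, counted from the reactant at its lowest located minimum, by 1.2 kcal/mol. And for the final single point, in electronic energy in the gas phase, the change from B3LYP-D3(BJ)/def2-SVP to ωB97M-V/def2-TZVP//B3LYP-D3(BJ)/def2-SVP moves the barrier, counted from the reactant at its lowest located minimum, by 0.7 kcal/mol, which counts as about the same.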